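`C[B:9](C)[C:2](C)(C)[C:3](c1cccnc1)=[O:5]`

Let us start with what is on the board. Boron, B9, carries two methyl groups and has its third bond to C2. C2 carries two methyl groups of its own, which gives it four neighbours, and its fourth neighbour is C3. C3 is a carbonyl carbon, double-bonded to O5, and it also holds a pyridine ring. So boron sits on the carbon next to the carbonyl group, and O5 has no bond to boron yet. Here is the whole change as we draw it: `C[B:9](C)[C:2](C)(C)[C:3](c1cccnc1)=[O:5]>>C[B:9](C)[O:5][C:3](c1cccnc1)=[C:2](C)C`.

The step drawn here, read from left to right, is a 1,3-shift of boron from carbon to oxygen in an alpha-boryl ketone.

Reading across the arrow, B9-O5 forms and B9-C2 breaks. C2-C3 rises to a double bond, and C3-O5 drops to a single bond. The pyridine ring and all four methyl groups stand unchanged in the drawing.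

The saddle point and the minima on both sides were optimised at B3LYP-D3(BJ)/def2-SVP, and each other level we use here is a single point on those structures. What do we want to know? How high is this saddle point above the ketone? How far does that number differ from level to level? And how far does the energy between the two ends differ?

We need our terms on the board now. What follows is electronic energy at B3LYP-D3(BJ)/def2-SVP in the gas phase, with each barrier counted from the reactant at its lowest located minimum, wherever nothing else is named.

Let us take the other levels one at a time, beginning with the one that keeps the basis set of the geometry's own level. In electronic energy in the gas phase, the change from B3LYP-D3(BJ)/def2-SVP to B3LYP/def2-SVP//B3LYP-D3(BJ)/def2-SVP lowers the barrier, counted from the reactant at its lowest located minimum, by 1.8 kcal/mol. Now we change the basis set: in electronic energy in the gas phase, the change from B3LYP-D3(BJ)/def2-SVP to B3LYP-D3(BJ)/def2-TZVP//B3LYP-D3(BJ)/def2-SVP raises the barrier, counted from the reactant at its lowest located minimum, by 1.4 kcal/mol. The remaining single point uses another functional on the original basis set, and in electronic energy in the gas phase, the change from B3LYP-D3(BJ)/def2-SVP to ωB97X-D/def2-SVP//B3LYP-D3(BJ)/def2-SVP moves the barrier, counted from the reactant at its lowest located minimum, by 0.1 kcal/mol: the two values count as about the same.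

With the shifts written down, we can put up the barriers themselves, in the same order. Level after level on the same structures (the saddle point and the minima on both sides, from B3LYP-D3(BJ)/def2-SVP), the barrier in electronic energy above the reactant at its lowest located minimum in the gas phase reads 9.6 kcal/mol at B3LYP-D3(BJ)/def2-SVP, 7.8 kcal/mol at B3LYP/def2-SVP, 11.0 kcal/mol at B3LYP-D3(BJ)/def2-TZVP and 9.7 kcal/mol at ωB97X-D/def2-SVP.

Now for the two ends of the path, the ketone on the left and the structure with B9-O5 on the right. Our starting entry for this pair is a reaction energy that comes to -23.1 kcal/mol in electronic energy between the reactant and the product, each at its lowest located minimum at B3LYP-D3(BJ)/def2-SVP in the gas phase. Beside it we write a reaction energy that comes to -26.0 kcal/mol in electronic energy between the reactant and the product, each at its lowest located minimum at B3LYP/def2-SVP//B3LYP-D3(BJ)/def2-SVP in the gas phase. The next entry on the board is a reaction energy that comes to -22.9 kcal/mol in electronic energy between the reactant and the product, each at its lowest located minimum at B3LYP-D3(BJ)/def2-TZVP//B3LYP-D3(BJ)/def2-SVP in the gas phase. The column closes with a reaction energy that comes to -20.4 kcal/mol in electronic energy between the reactant and the product, each at its lowest located minimum at ωB97X-D/def2-SVP//B3LYP-D3(BJ)/def2-SVP in the gas phase.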